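Study notes to myself on one step: `CC[CH:3](CC)[CH2:1][S@:4](C)=[O:2]>>CC[C:3](CC)=[CH2:1].C[S:4][OH:2]`.

First thought on seeing these structures: the forecaster pictured one cyclic motion in which O2 would take H3 from C3 and C1-S4 would break. As drawn, from left to right, this step is a sulfoxide syn elimination.

Reading the drawing from the left, S4 carries a methyl group and O2 and is joined to C1. C1 is a methylene carbon joined to C3, and C3 carries two ethyl groups and H3, which makes it a tertiary carbon. On the right, C3 and C1 stand in an alkene with both ethyl groups on C3. The other product has the methyl group and O2 on S4, with the former H3 now on O2. H3-O2 forms, H3-C3 and C1-S4 break, C3-C1 rises to a double bond, and S4-O2 drops to a single bond.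

The forecaster reasoned that a tertiary carbon-hydrogen bond should be weaker than a primary one. It reasoned that this should help the transfer of H3. The forecaster argued that the substituted alkene should be stabilized as well. Both effects should ease the barrier. The forecaster thought that the cycle would still force a short bent transfer of H3. The forecaster concluded with one figure for the barrier.

For the geometry, the forecaster expected the transfer of H3 to be well along and C1-S4 to be only partly stretched. It expected H3 to sit roughly midway between C3 and O2. It guessed one length for H3-O2 and one for C1-S4 to go with that picture. The forecaster concluded that a hydrogen caught midway beside a partly broken C1-S4 should make the transition state central.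

Now the calculation. The saddle point has a single imaginary frequency of 970i cm-1 and an angle H3-C3-C1-S4 of 0° at the transition state. Which bonds carry that motion? Of the stretching of the three forming and breaking bonds in the imaginary mode, H3-O2 makes up 51%, and of the stretching of the three forming and breaking bonds in the imaginary mode, H3-C3 makes up 48%. Of the stretching of the three forming and breaking bonds in the imaginary mode, C1-S4 makes up 1%.

Next the lengths, beginning at oxygen. The optimised structures give H3-O2 at 0.98 Å at the product end of the path, and the saddle point has H3-O2 at 1.30 Å at the transition state. The forecast of 1.30 Å for H3-O2 proved exactly right, which counts as a hit. On the carbon side of the same hydrogen, the bond that must break runs from H3-C3 at 1.10 Å at the reactant end of the path to H3-C3 at 1.31 Å at the transition state. Along the path H3-C3 and H3-O2 change together. Over at sulfur, the stretch is from C1-S4 at 1.86 Å at the reactant end of the path to C1-S4 at 2.44 Å at the transition state. The forecast of 2.20 Å for C1-S4 proved 0.24 Å too short.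

How high is the climb to this geometry, and where does the path end up? Unless the sentence names something else, read every energy as electronic energy at ωB97M-V/def2-TZVP on geometries from B3LYP-D3(BJ)/def2-SVP in the gas phase and every barrier as measured from the minimum at the reactant end of the path. Across the whole step the calculation has a reaction energy of 8.6 kcal/mol in electronic energy between the minima at the two ends of the path at ωB97M-V/def2-TZVP//B3LYP-D3(BJ)/def2-SVP in the gas phase. The climb itself comes out as a 35.7 kcal/mol barrier in electronic energy above the minimum at the reactant end of the path at ωB97M-V/def2-TZVP//B3LYP-D3(BJ)/def2-SVP in the gas phase. The blind forecast of 28.0 kcal/mol for the barrier in electronic energy above the minimum at the reactant end of the path at ωB97M-V/def2-TZVP//B3LYP-D3(BJ)/def2-SVP in the gas phase proved 7.7 kcal/mol too low.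

That leaves the electrons and the bonds. The charges are IAO charges and the bond orders are of Wiberg's kind, in the IAO basis, at B3LYP-D3(BJ)/def2-SVP. The charge pairs begin at sulfur: S4 with a charge of 1.03 e at the reactant end of the path, then S4 with a charge of 0.63 e at the transition state. Oxygen gives O2 with a charge of -0.88 e at the reactant end of the path, then O2 with a charge of -0.69 e at the transition state. For the migrating hydrogen there is H3 with a charge of 0.12 e at the reactant end of the path, then H3 with a charge of 0.22 e at the transition state.

At the saddle point the three bonds in play show H3-O2 with a bond order of 0.40, H3-C3 with a bond order of 0.47 and C1-S4 with a bond order of 0.41. Between the two carbons stands C3-C1 with a bond order of 1.35.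

How far has each bond come? H3-O2 has covered 49% of the way to its product bond order, H3-C3 has covered 51% of the way to its product bond order, and C1-S4 has covered 52% of the way to its product bond order. On average the three forming and breaking bonds stand at 50% of their change in bond order. Setting the three side by side, H3-O2, H3-C3 and C1-S4 are about equally far along at the transition state. As for the course of the change, along the path the bonds change in one stage. The blind forecast that the transition state would be central holds: this is a central transition state.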